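A: The forecaster saw the structures, the bonds that change, the level and the medium, and it saw no number of the calculation. The step it was handed is `O=[C:5]=[CH:8]/[CH:6]=[C:1](/c1ccccc1)[CH:4]=[CH2:7]>>O=[C:5]1[CH2:7][CH:4]=[C:1](c2ccccc2)[CH:6]=[CH:8]1`.

B: What kind of step is that?

A: The step drawn here, read from left to right, is a six-electron ring closure of a dienylketene to a cyclohexa-2,4-dienone.

B: Read the atoms off for me.

A: C5 is the ketene carbon, bonded to the oxygen. C7 is the methylene end of the vinyl group on C1, and the phenyl group also stands on C1. C5-C7 forms, and no bond breaks. C8-C6 and C1-C4 rise to double bonds, while C5-C8, C6-C1 and C4-C7 drop to single bonds. The drawn product holds a six-membered ring with a carbonyl group.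

B: What did the forecaster make of those two ends?

A: The forecaster reasoned that the carbon-oxygen double bond would pull electron density out of the ketene and leave C5 electrophilic. It expected C7 to be the nucleophilic end of a push-pull arrangement. The forecaster concluded that this polarization would make the closure easier than that of a plain hydrocarbon triene.

B: Did anything count against that?

A: Some cost should arise from bringing the chain into the shape needed for ring closure. The phenyl group on C1 should lower the barrier somewhat.

B: And the look of the saddle point?

A: The forecaster reasoned that creating a carbon-carbon sigma bond and a carbonyl group from a ketene would make the step strongly exothermic. It expected an early transition state with the forming C5-C7 bond still long.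

B: Did it put figures on any of this?

A: It guessed a value for the barrier and a value for the C5-C7 separation at the saddle point.

B: Take the separation. What does the calculation say?

A: The optimised structure has a C5-C7 distance of 2.20 Å at the transition state. The forecast of 2.25 Å for C5-C7 came out 0.05 Å too long, which counts as a hit. Next comes a C5-C7 distance of 1.53 Å at the product end of the path.

B: What about the bonding at that point?

A: Charges are IAO charges and bond orders are Wiberg bond orders in the IAO basis, at B3LYP-D3(BJ)/def2-SVP. The new bond has a bond order of 0.28 for C5-C7 at the transition state, and C5-C7 has covered 27% of the way to its product bond order.

B: And the chain around it?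

A: On the ketene side the calculation has a bond order of 1.45 for C5-C8 and a bond order of 1.30 for C8-C6. The remainder of the chain shows a bond order of 1.49 for C6-C1, a bond order of 1.22 for C1-C4 and a bond order of 1.61 for C4-C7.

B: So what is the verdict on the look of the saddle point?

A: The blind forecast that the transition state would be early holds: the saddle point is early. The path runs in one stage.

B: That leaves the energies.

A: Unless something else is named, an energy here is an electronic energy at ωB97M-V/def2-TZVP on geometries from B3LYP-D3(BJ)/def2-SVP in the gas phase, and a barrier is counted from the minimum at the reactant end of the path. The calculation puts the overall change at a reaction energy of -29.1 kcal/mol in electronic energy between the minima at the two ends of the path at ωB97M-V/def2-TZVP//B3LYP-D3(BJ)/def2-SVP in the gas phase.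

B: And how high is the pass?

A: The closure has to cross a barrier in electronic energy above the minimum at the reactant end of the path at ωB97M-V/def2-TZVP//B3LYP-D3(BJ)/def2-SVP in the gas phase that comes to 10.6 kcal/mol. The blind forecast of 16.0 kcal/mol for the barrier in electronic energy above the minimum at the reactant end of the path at ωB97M-V/def2-TZVP//B3LYP-D3(BJ)/def2-SVP in the gas phase came out 5.4 kcal/mol too high.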